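`FC(F)(F)[C:7]1=[N:4][C@@H:6](c2ccncc2)[CH2:2]1>>FC(F)(F)[C:7](/[N:4]=[CH:6]/c1ccncc1)=[CH2:2]`

`CCC(=O)[C@H:6]1[CH2:2][C:7](C(F)(F)F)=[N:4]1>>CCC(=O)/[CH:6]=[N:4]/[C:7](C(F)(F)F)=[CH2:2]`

Taken from left to right as drawn, the one reaction is a four-electron ring opening of a 1-azetine and so is the other.

One group is swapped between these two reactions: the 4-pyridyl member has a 4-pyridyl ring on C6, and the propanoyl member has a propanoyl group there. On the left-hand side of each stands a four-membered ring made of C2, C6, N4 and C7, with the double bond between C7 and N4. On the right-hand side of each stands an open chain, with the atoms in the row C2, C7, N4, C6. Reading the two drawings against each other, as I would for any route, the changes are the same in both members. C2-C6 breaks, and that opens the ring. C2-C7 rises to a double bond, which leaves C2 as a methylene end. N4-C6 rises to a double bond, and C7-N4 drops to a single bond. The swapped group sits directly on C6, an atom whose bonds change, on both sides. On the left-hand side C6 is the ring carbon bonded to C2 and N4; on the right-hand side it is the chain end, double-bonded to N4. The propanoyl member joins C6 through its carbonyl carbon, and the 4-pyridyl member through the ring carbon opposite the ring nitrogen.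

Reaction energies are ranked with their signs, the more negative being the lower, and not ranked at 1.0 kcal/mol or less apart; both reaction energies are defined alike: the difference between the reactant and the product, each at its lowest located minimum, with the left-hand side subtracted; the four reaction energies are electronic energies, computed for the gas phase; reactants and products keep the structures optimised at B3LYP-D3(BJ)/def2-SVP, at whichever level their energy is computed.

At B3LYP/def2-SVP the reaction energy of the 4-pyridyl member is -13.9 kcal/mol and that of the propanoyl member -9.9 kcal/mol; the 4-pyridyl member's reaction energy is the lower of the two, by 4.0 kcal/mol.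

Taken at B3LYP-D3(BJ)/def2-SVP, the reaction energy is -13.8 kcal/mol in the 4-pyridyl member's case and -10.0 kcal/mol in the propanoyl member's: a difference of 3.8 kcal/mol, and the 4-pyridyl member lies lower.

The difference, the propanoyl member's reaction energy less the 4-pyridyl member's, is itself a reaction energy: that of a formal exchange, the propanoyl member's reaction run forwards and the 4-pyridyl member's run backwards.

As the level changes, the 4-pyridyl member's reaction energy shifts by +0.1 kcal/mol, the propanoyl member's by -0.1 kcal/mol; the difference reads +4.0 kcal/mol at B3LYP/def2-SVP and +3.8 kcal/mol at B3LYP-D3(BJ)/def2-SVP and so changes by 0.2 kcal/mol.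

In this class, where 399 pairs of 336 reactions are counted, one reaction energy shifts by 1.0 kcal/mol and a pair's difference by 0.3 kcal/mol (median sizes); in eight pairs out of ten the difference changes by 0.7 kcal/mol at most; a lower member is named at B3LYP/def2-SVP in 312 pairs; at B3LYP-D3(BJ)/def2-SVP that member stays lower in 297, gives way in 1, and the call is too close in 14; that count includes this pair.

For one more pair from the class, take the difference at B3LYP-D3(BJ)/def2-SVP to be its value at B3LYP/def2-SVP: within 0.7 kcal/mol of that value eight times out of ten; the lower member stays the lower in 297 of 312 pairs that can be ranked; for a single reaction energy the median shift is 1.0 kcal/mol, two times the difference's 0.3 kcal/mol or more; the accuracy of either level is not what these counts test.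

For this pair the rule is off by 0.2 kcal/mol, a miss within the 0.7 kcal/mol that covers eight pairs in ten; and the 4-pyridyl member keeps the lower reaction energy from B3LYP/def2-SVP to B3LYP-D3(BJ)/def2-SVP.

How often such an estimate holds was counted on some computed cases of the class; for further cases it may hold less often.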